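`C/[N:7]=[C:4](\C1CC1)[CH-:1][N+:9]#[C:8]c1cc(F)cc(F)c1`

I start with the atoms that must meet. N7 carries a methyl group and is double-bonded to C4, and C4 carries a cyclopropyl group. C8 carries a phenyl ring with two fluorines and is triple-bonded to N9, the positive centre. C1, the negative carbon, links N9 to C4. I write the step down: `C/[N:7]=[C:4](\C1CC1)[CH-:1][N+:9]#[C:8]c1cc(F)cc(F)c1>>C[n:7]1[c:4](C2CC2)[cH:1][n:9][c:8]1-c1cc(F)cc(F)c1`.

As drawn, from left to right, this step is a ring closure of a C-imidoyl nitrile ylide to an imidazole.

One bond is marked as new, C8-N7. The product holds a five-membered ring. Now my questions. How high is the saddle point on the way there? Does that number move when I change the kind of energy? From which minimum do I count it? Where does the step end?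

I fix the convention. Energies are given in electronic energy at ωB97M-V/def2-TZVP//B3LYP-D3(BJ)/def2-SVP in the gas phase and a barrier is counted from the reactant at its lowest located minimum, unless something else is named.

As my base, for this closure the calculation has a barrier of 2.3 kcal/mol at ωB97M-V/def2-TZVP//B3LYP-D3(BJ)/def2-SVP in the gas phase, in electronic energy, above the reactant at its lowest located minimum.

My next term brings me to a barrier of 1.9 kcal/mol at ωB97M-V/def2-TZVP//B3LYP-D3(BJ)/def2-SVP in the gas phase, in electronic energy with zero-point energy, above the reactant at its lowest located minimum. I turn to the geometry level for the shift: going from electronic energy to electronic energy with zero-point energy at B3LYP-D3(BJ)/def2-SVP in the gas phase moves the barrier, counted from the reactant at its lowest located minimum, by 0.4 kcal/mol: the two values count as about the same.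

Next I write down a barrier of 1.5 kcal/mol at ωB97M-V/def2-TZVP//B3LYP-D3(BJ)/def2-SVP in the gas phase, in enthalpy, above the reactant at its lowest located minimum.

Then I place a barrier of 1.3 kcal/mol at ωB97M-V/def2-TZVP//B3LYP-D3(BJ)/def2-SVP in the gas phase, in free energy (harmonic, 1 atm), above the reactant at its lowest located minimum. Changing the treatment of the low modes gives a barrier of 1.7 kcal/mol at ωB97M-V/def2-TZVP//B3LYP-D3(BJ)/def2-SVP in the gas phase, in free energy (low modes after Grimme, 1 atm), above the reactant at its lowest located minimum.

Then the standard state. A standard state is the fixed reference concentration at which each dissolved species is taken when its free energy is counted. Harmonic again, I note a barrier of 1.3 kcal/mol at ωB97M-V/def2-TZVP//B3LYP-D3(BJ)/def2-SVP in the gas phase, in free energy (harmonic, 1 M), above the reactant at its lowest located minimum. With the low modes treated after Grimme, I arrive at a barrier of 1.7 kcal/mol at ωB97M-V/def2-TZVP//B3LYP-D3(BJ)/def2-SVP in the gas phase, in free energy (low modes after Grimme, 1 M), above the reactant at its lowest located minimum. The geometry level adds its own figure here: going from electronic energy to free energy (low modes after Grimme, 1 M) at B3LYP-D3(BJ)/def2-SVP in the gas phase moves the barrier, counted from the reactant at its lowest located minimum, by 0.6 kcal/mol: the two values count as about the same.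

Now the starting point. This step has one molecule, so there are no two partners to separate. The minimum at the reactant end of the path is a starting point of its own. From there I count a barrier of 2.3 kcal/mol at ωB97M-V/def2-TZVP//B3LYP-D3(BJ)/def2-SVP in the gas phase, in electronic energy, above the minimum at the reactant end of the path.

Last, the end of the step. The geometry level has a -62.5 kcal/mol reaction energy at B3LYP-D3(BJ)/def2-SVP in the gas phase, in electronic energy, between the minima at the two ends of the path. The closure shows a -69.2 kcal/mol reaction energy at ωB97M-V/def2-TZVP//B3LYP-D3(BJ)/def2-SVP in the gas phase, in electronic energy, between the minima at the two ends of the path.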